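`COc1ccc(-c2ccc[c:8]([C:4](=O)[N:1]=[N+:7]=[N-:3])c2)cc1`

Notes to self on this one. C8 is a carbon of a benzene ring, and its one substituent is the carbonyl carbon C4. C4 holds a double-bonded oxygen and the azide chain N1, N7, N3. No hydrogen sits on C4 or on any of the three nitrogens. N1 is the nitrogen joined to C4, N7 is the central nitrogen with the formal plus charge, and N3 is the terminal nitrogen with the formal minus charge. Meta to C8 on the same ring stands a second benzene ring, joined through a single carbon-carbon bond, and that second ring carries a methoxy group para to the link.

The step as drawn: `COc1ccc(-c2ccc[c:8]([C:4](=O)[N:1]=[N+:7]=[N-:3])c2)cc1>>COc1ccc(-c2ccc[c:8]([N:1]=[C:4]=O)c2)cc1.[N:7]#[N:3]`.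

The step drawn here, read from left to right, is a Curtius rearrangement.

Start at the azide end. N1-N7 breaks, and N7 departs with N3 as a separate neutral molecule, dinitrogen. N7-N3 rises to a triple bond. On the carbon side of N1, C8-C4 breaks and C8-N1 forms in the same step. C4-N1 rises to a double bond, and the oxygen on C4 keeps its double bond to C4. The new group on the ring is an isocyanate, attached through N1 at C8, and the formal charges of the azide chain are gone from both products. The biaryl link and the methoxy group stand unchanged on both sides of the arrow.

Counted from the reactant at its lowest located minimum: electronic energies, gas phase, geometries from B3LYP-D3(BJ)/def2-SVP throughout.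

This step's barrier reads 40.9 kcal/mol at B3LYP-D3(BJ)/def2-SVP and 34.1 kcal/mol at B3LYP-D3(BJ)/def2-TZVP, a move by -6.8 kcal/mol.

For that change the class's median is -5.7 kcal/mol over 203 steps computed alike; eight of ten lie between -6.8 kcal/mol and -5.2 kcal/mol; this step lies at the lower edge of that span.

For a next step of this class computed alike: add the class's median to the barrier at B3LYP-D3(BJ)/def2-SVP and allow for 1.1 kcal/mol: so near the sum came to the barrier at B3LYP-D3(BJ)/def2-TZVP in eight of ten or more of these steps.

On this step itself 40.9 kcal/mol with the median added gives 35.2 kcal/mol, 1.1 kcal/mol from the 34.1 kcal/mol at B3LYP-D3(BJ)/def2-TZVP: within that allowance.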